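Which bonds have to be made and broken in `COC(=O)[C:1](C#N)=[N+:6]=[N-:4].C[Se][CH:7]=[CH2:5]>>COC(=O)[C@@:1]1(C#N)[N:6]=[N:4][C@H:7]([Se]C)[CH2:5]1`, and what does the barrier of this step come to?

The bonds to be made are C1-C5 and N4-C7. C1-N6 drops to a single bond, and C5-C7 drops to a single bond. As drawn, from left to right, this step is a 1,3-dipolar cycloaddition of a diazo compound to an alkene.

Take the diazo compound first, `COC(=O)[C:1](C#N)=[N+:6]=[N-:4]`. Its carbon C1 carries a methyl ester group and a cyano group, and it is joined by a double bond to N6. N6 bears the formal positive charge and is double-bonded to the terminal N4, which bears the formal negative charge. The three atoms C1, N6 and N4 make up the dipole, and C1 and N4 are its two ends.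

Now the alkene, `C[Se][CH:7]=[CH2:5]`. Its double bond lies between C5 and C7. C5 is a methylene end with two hydrogens, and C7 has one hydrogen and a selenium atom that carries a methyl group.

Each end of the dipole meets one alkene carbon: C1 bonds to C5, and N4 bonds to C7. N6-N4 is drawn as a double bond in the diazo compound and in the product alike. At the saddle point the reacting atoms C1, C5, C7, N4 and N6 form a ring of five atoms, and the ester carbonyl group is s-trans to the reacting C1-N6 double bond.

What is new in the product, `COC(=O)[C@@:1]1(C#N)[N:6]=[N:4][C@H:7]([Se]C)[CH2:5]1`, is a ring of five atoms, running C1, N6, N4, C7, C5 and back to C1. C1 now bears the ester group, the cyano group, N6 and C5. C7 bears the methylseleno group, one hydrogen, N4 and C5.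

Both barriers are electronic energies in the gas phase, counted from the separated molecules, on geometries from B3LYP-D3(BJ)/def2-SVP. This step's barrier is 24.5 kcal/mol at M06-2X/def2-TZVP and 22.1 kcal/mol at ωB97M-V/def2-TZVP: it moves by -2.4 kcal/mol. Among the 633 steps of its class computed alike the median move is -1.5 kcal/mol; between -2.0 kcal/mol and -0.9 kcal/mol lie eight of ten: this step lies under the lower end of that span. For a next step of this class computed alike: add the class's median to the barrier at M06-2X/def2-TZVP and allow for 0.6 kcal/mol: so near the sum came to the barrier at ωB97M-V/def2-TZVP in eight of ten or more of these steps. For this step the sum did not come within the allowance: 23.0 kcal/mol, 0.9 kcal/mol from its barrier at ωB97M-V/def2-TZVP.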